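As drawn, `CC[C@@H]1C[N:5]([Si:7](C)(C)C)[C:1]1=[O:3]>>CC[C@@H]1C[N:5]=[C:1]1[O:3][Si:7](C)(C)C` carries a trimethylsilyl group on N5 and a carbonyl oxygen, O3, on C1, and N5 and C1 are neighbours in a ring. The step drawn here, read from left to right, is a 1,3-shift of a silyl group from nitrogen to oxygen.

The reactant `CC[C@@H]1C[N:5]([Si:7](C)(C)C)[C:1]1=[O:3]` is a lactam with a ring of four atoms: C1, N5, a methylene carbon and a stereogenic carbon that bears an ethyl group and one hydrogen. N5 has three neighbours: C1, the methylene carbon and Si7. It carries no hydrogen. C1 also has three neighbours: N5, O3 and the stereogenic carbon. The ethyl-bearing carbon therefore stands directly next to C1, and the methylene carbon directly next to N5. Si7 bears three methyl groups, and N5 is its fourth substituent. O3 is terminal, bonded to C1 alone. The nitrogen, carbon and oxygen of the lactam group form the unit N5, C1, O3, with Si7 attached at the nitrogen end.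

Four bonds change in this step. Si7-N5 breaks and Si7-O3 forms. N5-C1 rises to a double bond, and C1-O3 drops to a single bond. The product `CC[C@@H]1C[N:5]=[C:1]1[O:3][Si:7](C)(C)C` has a carbon-nitrogen double bond within the ring of four atoms, and C1 now bears a trimethylsilyloxy group. N5 now bears two neighbours, C1 and the methylene carbon. The ethyl group stays on its stereogenic carbon, with the configuration drawn in the reactant.

Electronic energies in the gas phase, barriers from the reactant at its lowest located minimum; both levels on geometries from B3LYP-D3(BJ)/def2-SVP. From B3LYP-D3(BJ)/def2-SVP to ωB97M-V/def2-TZVP this step's barrier goes from 39.3 kcal/mol to 35.0 kcal/mol: by -4.3 kcal/mol. In its class, 92 steps computed alike, the same change comes to -2.1 kcal/mol in the median and to between -3.6 kcal/mol and -1.5 kcal/mol in eight of ten: this step lies under the lower end of that span. A next step of this class computed alike: its barrier at B3LYP-D3(BJ)/def2-SVP plus the class's median, give or take 1.5 kcal/mol, is what to expect at ωB97M-V/def2-TZVP: it held in eight of ten or more of these steps. For this step the sum is 37.2 kcal/mol and the barrier at ωB97M-V/def2-TZVP 35.0 kcal/mol: 2.2 kcal/mol apart, outside the allowance; without the median added the miss is 4.3 kcal/mol; this step is itself among the 92 steps counted.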